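Start with the groups on the drawing: `C[c:6]1[cH:1][cH:5]c(=O)o[cH:4]1.COB(OC)[C:9]#[CH:7]>>COB(OC)[C:9]1=[CH:7][C@H:5]2C(=O)O[C@@H:4]1[C:6](C)=[CH:1]2`. As drawn, from left to right, this step is a Diels-Alder reaction of a 2-pyrone with an alkyne. The pyrone `C[c:6]1[cH:1][cH:5]c(=O)o[cH:4]1` is a six-membered ring of five carbons and one oxygen. Written with localised double bonds, it has C5-C1 and C6-C4 as its two double bonds, joined through C1-C6. The two ends of that diene have different neighbours. C5 bears a hydrogen and is bonded to the carbonyl carbon of the ring. C4 also bears a hydrogen and is bonded to the ring oxygen. Next to C4 stands C6, which bears the methyl group, and C1, between C5 and C6, bears a hydrogen. The alkyne `[CH:7]#[C:9]B(OC)OC` has its triple bond between C7 and C9. C9 bears the boron atom with its two methoxy groups, and C7, the terminal carbon, bears a hydrogen. The pairing as drawn joins C5 to C7 and C4 to C9, so the carbon bearing hydrogen meets the ring carbon beside the carbonyl, and the carbon bearing boron meets the ring carbon beside the ring oxygen. Two bonds form, C5-C7 and C4-C9. C5-C1 drops to a single bond, C6-C4 drops to a single bond, and C1-C6 rises to a double bond. C7-C9, a triple bond in the alkyne, is a double bond in the product. The product `COB(OC)[C:9]1=[CH:7][C@@H:5]2[CH:1]=[C:6](C)[C@H:4]1OC2=O` is a bridged bicyclic compound: a new six-membered carbon ring, C4, C9, C7, C5, C1 and C6, with the ester link of the pyrone spanning C5 and C4. C5 and C4 each now bear a hydrogen and three ring bonds, C9 bears boron on its double bond to C7, and C6 bears methyl on its double bond to C1. Gas phase, electronic energies, barriers from the separated molecules; the geometries come from B3LYP-D3(BJ)/def2-SVP. 14.0 kcal/mol at B3LYP-D3(BJ)/def2-SVP, 18.3 kcal/mol at B3LYP-D3(BJ)/def2-TZVP: this step's barrier moves by +4.3 kcal/mol between the two. Among the 30 steps of its class computed alike the median move is +3.6 kcal/mol; between +3.1 kcal/mol and +4.8 kcal/mol lie eight of ten: this step lies inside that span. In eight of ten or more of these steps the class's median, added to the barrier at B3LYP-D3(BJ)/def2-SVP, gave the barrier at B3LYP-D3(BJ)/def2-TZVP to within 1.2 kcal/mol: on a next step of the class computed alike allow for that much. For this step too the sum came within the allowance: 17.6 kcal/mol, 0.7 kcal/mol from its barrier at B3LYP-D3(BJ)/def2-TZVP; without the median added the miss is 4.3 kcal/mol; this step is itself among the 30 steps counted.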